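`C[Si-:9](C)[S@@H+:7]CCc1cc(F)cc(F)c1>>C[SiH:9](C)[S:7]CCc1cc(F)cc(F)c1`

`C[Si-:9](C)[S@@H+:7]CCc1c(F)c(F)c(F)c(F)c1F>>C[SiH:9](C)[S:7]CCc1c(F)c(F)c(F)c(F)c1F`

As drawn, from left to right, either reaction is a shift of a hydrogen from sulfur to silicon in the Lewis adduct of a silylene with a single thiol molecule, the second half of the insertion into the S-H bond, computed in the gas phase.

The one change between the two structures lies in the aryl ring at the end of the side chain. The 3,5-difluorophenyl member bears two fluorine atoms on that ring, each meta to the chain, with hydrogen on the remaining three ring positions; the pentafluorophenyl member bears fluorine on all five ring positions open to substitution. The rest of the drawing is common to both reactions. Each reactant is overall neutral and carries two formal charges: Si9, which bears two methyl groups, has the negative charge, and S7, bonded to Si9, H7 and a two-carbon chain, has the positive charge. In both reactions Si9-H7 forms and S7-H7 breaks. The changed group stands neither on a reacting atom nor next to one: two methylene carbons separate the ring from S7, and the fluorine atoms lie further off, on the ring itself. Each product is a neutral silane with no formal charges: Si9 holds the two methyl groups, the former H7 and S7, and S7 holds Si9 and the chain, which ends in the aryl ring of its reactant.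

No lower barrier is named where the two lie within 1.0 kcal/mol; the kind of energy and the level stay the same throughout: electronic energy, at B3LYP-D3(BJ)/def2-SVP; either member's barrier starts from the reactant at its lowest located minimum; the energies in both media rest on the geometries optimised in the gas phase.

In the gas phase, the 3,5-difluorophenyl member has a barrier of 8.4 kcal/mol and the pentafluorophenyl member one of 9.1 kcal/mol; at 0.7 kcal/mol apart the two are too close to call.

For the 3,5-difluorophenyl member the barrier in a conductor-like polarizable continuum model of acetonitrile is 11.4 kcal/mol, for the pentafluorophenyl member it is 12.6 kcal/mol; between the two lies a gap of 1.2 kcal/mol, the 3,5-difluorophenyl member being the lower.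

Between the gas phase and the conductor-like model of acetonitrile the two barriers move by +3.0 kcal/mol (the 3,5-difluorophenyl member) and +3.5 kcal/mol (the pentafluorophenyl member); with its sign, as the pentafluorophenyl member's barrier less the 3,5-difluorophenyl member's, the gap reads +0.7 kcal/mol and then +1.2 kcal/mol: a move of 0.5 kcal/mol.

Over 123 counted pairs, made of 117 reactions of this class, barriers move by 4.0 kcal/mol in the median, gaps by 0.5 kcal/mol, each taken without its sign; in eight of ten pairs the gap moves by 0.9 kcal/mol at most; of the 50 pairs whose gap is called in the gas phase, the order in the conductor-like model of acetonitrile is the same in 31, the reverse in none and too close to call in 19; the class's count takes in this pair too.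

As for a further pair of this class, the gap in the conductor-like model of acetonitrile is usually found within 0.9 kcal/mol of the gap in the gas phase; the barriers themselves move at least twice as far: 4.0 kcal/mol in the median against 0.5 kcal/mol; none of these numbers says how accurate the continuum model is.

This pair's gap moves by 0.5 kcal/mol, within the allowance of 0.9 kcal/mol; in the gas phase the two are too close to call; in the conductor-like model of acetonitrile the 3,5-difluorophenyl member has the lower barrier.

How often such an estimate holds was counted on some computed cases of the class; for further cases it may hold less often.

Outside that comparison, on the same geometries, the more reliable ωB97M-V/def2-TZVP gives gas-phase barriers of 13.6 kcal/mol for the 3,5-difluorophenyl member and 12.1 kcal/mol for the pentafluorophenyl member. By those values the pentafluorophenyl member has the lower barrier. In acetonitrile, by the same solvent shifts as above, they become 16.6 kcal/mol for the 3,5-difluorophenyl member and 15.6 kcal/mol for the pentafluorophenyl member, so there the two barriers are too close to rank.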